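`Brc1ccc([C:3]#[N+:2][S-:8])cc1.C[C:5]#[C:4]Br`

Two bonds have to be made: C3-C4 and S8-C5. The drawing marks no bond as breaking. I write the step out in full: `Brc1ccc([C:3]#[N+:2][S-:8])cc1.C[C:5]#[C:4]Br>>C[c:5]1[s:8][n:2][c:3](-c2ccc(Br)cc2)[c:4]1Br`.

I take the left partner first. It is `[S-:8][N+:2]#[C:3]c1ccc(Br)cc1`. S8 is the terminal atom and carries a formal negative charge. N2 is bonded to S8, carries a formal positive charge, and is joined to C3 by a triple bond. C3 holds a benzene ring with a bromine of its own. No bond to that ring forms or breaks as drawn, so I set it aside.

Now the right partner, `C[C:5]#[C:4]Br`. C4 and C5 share the triple bond. C4 carries a bromine. C5 carries the methyl group. So the drawing fixes the pairing: C3 goes to the carbon with the bromine, and S8 goes to the carbon with the methyl group.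

The product is `C[c:5]1[s:8][n:2][c:3](-c2ccc(Br)cc2)[c:4]1Br`. It has a five-membered ring. I walk round that ring and meet S8, N2, C3, C4 and C5, then S8 again. Each group stays on its atom: the benzene ring on C3, the bromine on C4, the methyl group on C5.

As drawn, from left to right, this step is a 1,3-dipolar cycloaddition of a nitrile sulfide to an alkyne.

That finishes what the drawing can tell me. Now I need numbers, and I fix their terms. What follows is electronic energy at B3LYP-D3(BJ)/def2-SVP in the gas phase wherever nothing else is named, with each barrier counted from the complex of the two partners. The charges are IAO charges and the bond orders are of Wiberg's kind, in the IAO basis. Along the path the bonds change in one stage.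

I go for the top of the climb. Where does the transition state lie? The transition state comes at 22% of the stretch of the path in which the bonds change. What do C3-C4 and S8-C5 look like there, and where does the energy stand? 22% into the stretch of the path in which the bonds change, the electronic energy at B3LYP-D3(BJ)/def2-SVP in the gas phase stands at 17.2 kcal/mol above the complex of the two partners; C3-C4 is 2.38 Å long (bond order 0.20), S8-C5 is 2.72 Å long (0.22). How high is the barrier for this step? The calculation finds a barrier in electronic energy above the complex of the two partners at B3LYP-D3(BJ)/def2-SVP in the gas phase that comes to 17.2 kcal/mol. Repeating the energy at a second level gives a barrier in electronic energy above the complex of the two partners at ωB97M-V/def2-TZVP//B3LYP-D3(BJ)/def2-SVP in the gas phase that comes to 19.0 kcal/mol.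

How far have the bond changes come at that saddle point? Judged by how far the bond changes have come, the transition state is early.

I pass the saddle point and stay with C3-C4 and S8-C5. 76% into the stretch of the path in which the bonds change, the electronic energy at B3LYP-D3(BJ)/def2-SVP in the gas phase stands at 33.9 kcal/mol below the complex of the two partners; C3-C4 is 1.56 Å long (bond order 1.04), S8-C5 is 2.18 Å long (0.88).

At 76% of that stretch the path is not yet at its end: the energy there lies 39.8 kcal/mol above the minimum at the product end of the path. The step has a reaction energy of -73.7 kcal/mol in electronic energy between the minima at the two ends of the path at B3LYP-D3(BJ)/def2-SVP in the gas phase. On the same geometries the more reliable ωB97M-V/def2-TZVP gives this step a reaction energy of -83.2 kcal/mol.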